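On seeing the two structures, the forecaster thought of a cycloaddition in which a three-atom unit of one molecule adds across a double bond of the other. As drawn, `C/[CH:9]=[NH+:3]\[O-:1]` carries a formally negative oxygen O1 on a formally positive nitrogen N3, which is doubly bonded to the carbon C9. The other molecule, `C[N:6]=[C:2]=O`, has a central carbon C2 with a double bond to the nitrogen N6 on one side and a double bond to an oxygen on the other. The product `C[CH:9]1[NH:3][O:1][N:6](C)[C:2]1=O` is a five-membered ring. To reach it, C9-C2 forms and N6-O1 forms, while the carbonyl group of the second molecule stays outside the ring as drawn.

The forecaster mistook C9 for the three-atom unit's nucleophilic end, which in a nitrone such as this is the oxygen, and reasoned that O1 would be the terminus that closes the ring. It reasoned that C2 should be strongly electrophilic, because this carbon was thought to be activated by the oxygen and the nitrogen that flank it. The carbon-carbon contact was therefore expected to be short at the saddle point, and the nitrogen-oxygen contact was expected to remain at a longer separation. The forecaster assumed that the cumulated double bonds would give up little conjugation on bending. It judged that the methyl groups on either molecule should matter little. From these thoughts the forecaster inferred a moderate height for the barrier. With one contact tight and the other still open, the saddle point as a whole was expected to be central.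

Now the calculation, beginning with names: partner A is `C/[CH:9]=[NH+:3]\[O-:1]`, which bears O1, N3 and C9, and partner B is `C[N:6]=[C:2]=O`, which bears C2 and N6. The geometry comes before any energy. The optimised saddle point has a C9-C2 distance of 1.72 Å at the transition state, against a C9-C2 distance of 1.54 Å at the product end of the path. On this carbon-carbon separation, the blind forecast of 2.05 Å for C9-C2 at the transition state came out 0.33 Å too long. The second contact of the ring is found with an N6-O1 distance of 2.25 Å, and in the finished ring the calculation has an N6-O1 distance of 1.44 Å at the product end of the path. The blind forecast of 2.35 Å for N6-O1 at the transition state came out 0.10 Å too long, which counts as a hit.

Distances alone do not say how much bonding has developed, and for that question a convention is needed: the bond orders are of Wiberg's kind, in the IAO basis and the charges are IAO charges, at B3LYP-D3(BJ)/def2-SVP. By this measure C9-C2 has covered 73% of the way to its product bond order at the transition state, whereas N6-O1 has covered 28% of the way to its product bond order. Over the pair, on average the two forming bonds stand at 50% of their change in bond order. As to where the saddle point lies on the path, the blind forecast that the transition state would be central holds: the saddle point is central.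

What remains is the height of the saddle point, and what each molecule pays to reach its shape there. The convention for the energies is this: unless something else is named, an energy here is an electronic energy at ωB97M-V/def2-TZVP on geometries from B3LYP-D3(BJ)/def2-SVP in the gas phase, and a barrier is counted from the separated molecules. Splitting the barrier into the deformation of each molecule and their mutual attraction, the analysis assigns an electronic distortion energy of partner A of 25.9 kcal/mol at B3LYP-D3(BJ)/def2-SVP in the gas phase. The bent cumulene contributes an electronic distortion energy of partner B of 40.8 kcal/mol at B3LYP-D3(BJ)/def2-SVP in the gas phase. Set against these two costs is an electronic interaction energy of -35.0 kcal/mol between the two distorted partners at the transition state at B3LYP-D3(BJ)/def2-SVP in the gas phase. On the geometry level itself the climb amounts to a barrier of 31.8 kcal/mol in electronic energy above the separated molecules at B3LYP-D3(BJ)/def2-SVP in the gas phase. The refined single-point energy yields a barrier of 38.6 kcal/mol in electronic energy above the separated molecules at ωB97M-V/def2-TZVP//B3LYP-D3(BJ)/def2-SVP in the gas phase. For this quantity, the blind forecast of 18.0 kcal/mol for the barrier in electronic energy above the separated molecules at ωB97M-V/def2-TZVP//B3LYP-D3(BJ)/def2-SVP in the gas phase came out 20.6 kcal/mol too low.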